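Question: for the step `N[C:1](=O)[OH:6].CC1(C)O[CH2:5]1>>CC1(C)O[CH:5]1[C:1](N)=O.[OH2:6]`, how high is the barrier, and what does the transition state look like?

The forecaster's first thought was that the four reacting atoms would have to close into a tight quadrilateral. It reasoned that the hydroxyl group would have to leave while the hydrogen travels along a bent route. The forecaster argued that such an exchange should be costly, since two strong bonds would have to give way in the same motion. It thought that the amino group would make C1 a poorer target for attack, and that the ring oxygen would acidify H5 only slightly. The forecaster judged that neither effect would offset the price of the two breaking bonds, and from this it guessed its barrier. The forecaster also assumed that the carbon-carbon bond would have to be substantially made before the carbon-oxygen bond could let go. It therefore pictured a stretched carbon-oxygen bond, with the hydrogen expected to be largely bound to the oxygen already. On that reasoning the forecaster concluded that the transition state would be late.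

Now the structures as drawn. To name the two molecules, partner A is `CC1(C)[CH2:5]O1`, which bears H5 and C5, and partner B is `N[C:1](=O)[OH:6]`, which bears C1 and O6. Partner A is a three-membered cyclic ether that carries two methyl groups on one ring carbon and two hydrogens on the other ring carbon, C5. Partner B has an amino group, a carbonyl oxygen and the hydroxyl oxygen O6 on the carbon C1. In this step C5-C1 forms and H5-O6 forms, while C5-H5 breaks and C1-O6 breaks. The products are the ring ether with a carboxamide group on C5 and a molecule of water. At the saddle point the reacting atoms make up a ring of four atoms.

The geometry comes next, beginning with the hydrogen on its way to oxygen. The optimised saddle point has H5-O6 at 1.13 Å at the transition state, against H5-O6 at 0.97 Å at the product end of the path. The blind forecast of 1.25 Å for H5-O6 at the transition state came out 0.12 Å too long, which counts as a hit. The bond that this hydrogen leaves starts with C5-H5 at 1.10 Å at the reactant end of the path and stands with C5-H5 at 1.53 Å at the transition state. For the departing hydroxyl group the calculation finds C1-O6 at 1.35 Å at the reactant end of the path and C1-O6 at 1.78 Å at the transition state. On this length, the forecast of 2.00 Å for C1-O6 came out 0.22 Å too long. The new carbon-carbon contact shows C5-C1 at 2.20 Å, and the finished bond has C5-C1 at 1.51 Å at the product end of the path.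

How far has each bond come? A word on terms: by bond order is meant the Wiberg bond order in the IAO basis, by charge the IAO charge, at B3LYP-D3(BJ)/def2-SVP. For the two forming bonds, C5-C1 has made 30% of its change in bond order at the transition state, and H5-O6 has made 56% of its change in bond order. For the two breaking bonds, C5-H5 has made 67% of its change in bond order, and C1-O6 has made 57% of its change in bond order. By this measure, the forecaster's guess that the carbon-carbon bond would be substantially made before the carbon-oxygen bond let go does not hold. Over the whole set, the four forming and breaking bonds have made 52% of their change in bond order on average. As to where the saddle point lies on the path, the blind forecast that the transition state would be late does not hold: this is a central transition state.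

The energy remains. The convention is this: barriers are counted from the complex of the two partners; unless something else is named they are given in electronic energy, in the gas phase, at ωB97M-V/def2-TZVP//B3LYP-D3(BJ)/def2-SVP. Between the two ends the computed path has a 7.0 kcal/mol reaction energy in electronic energy between the minima at the two ends of the path at ωB97M-V/def2-TZVP//B3LYP-D3(BJ)/def2-SVP in the gas phase. The climb to the saddle point is a barrier in electronic energy above the complex of the two partners at ωB97M-V/def2-TZVP//B3LYP-D3(BJ)/def2-SVP in the gas phase that comes to 88.8 kcal/mol. The blind forecast of 75.0 kcal/mol for the barrier in electronic energy above the complex of the two partners at ωB97M-V/def2-TZVP//B3LYP-D3(BJ)/def2-SVP in the gas phase came out 13.8 kcal/mol too low.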